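Start with what the drawing can be trusted for. The molecule is `CCC[C:3]1=[CH:5][CH:4]=[CH:6][C@@:2]1(C)[CH:1]=O`, a five-membered carbon ring. C2 is its one saturated ring atom, and it carries two groups: a methyl group and a formyl group whose carbon is C1. C2 has two ring neighbours. On one side stands C3, which bears the propyl chain. On the other side stands C6, which bears a hydrogen. C5 and C4 lie between C3 and C6, each with a hydrogen of its own, and the ring double bonds as drawn are C3-C5 and C4-C6.

What must happen? The formyl carbon has to leave C2 and settle on a ring carbon, and two carbons are on offer. One path is drawn as `CCC[C:3]1=[CH:5][CH:4]=[CH:6][C@@:2]1(C)[CH:1]=O>>CCC[C:3]1=[C:2](C)[C@H:6]([CH:1]=O)[CH:4]=[CH:5]1`. This is the shift away from the group: C1-C6 forms, C1-C2 breaks, and the propyl chain stays on a ring carbon that receives nothing. In the same step C2-C3 and C4-C5 rise to double bonds, while C4-C6 and C3-C5 drop to single bonds. The other path is drawn as `CCC[C:3]1=[CH:5][CH:4]=[CH:6][C@:2]1(C)[CH:1]=O>>CCC[C@@:3]1([CH:1]=O)[CH:5]=[CH:4][CH:6]=[C:2]1C`. This is the shift onto the substituted carbon: C1-C3 forms and C1-C2 breaks. Here C2-C6 and C4-C5 rise to double bonds, while C3-C5 and C4-C6 drop to single bonds. Both paths break C1-C2; they part in the atom that receives C1. The reactants drawn for the two paths are mirror images, but either enantiomer can take either path.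

What would one expect from these structures alone? The forecaster reasoned that the receiving carbon would make the difference. Approach to C6 should be relaxed because of the small hydrogen on that carbon. At C3 the propyl chain would have to lean out of the way. The forecaster thought that a ring carbon holding both propyl and formyl beside the methyl on C2 would be burdened, and that part of this burden would reach the barrier. The forecaster judged that this would outweigh a slight enrichment of the diene by the chain. The forecaster expected that the shift away from the group would have the lower barrier, and that the gap would be of a definite size.

Here the level is ωB97M-V/def2-TZVP//B3LYP-D3(BJ)/def2-SVP in the gas phase, energies are told in electronic energy and a barrier is measured from the reactant at its lowest located minimum, save where something else is named. Regarding the two barriers, the blind forecast that the shift away from the group path would have the lower barrier does not hold: the barrier in electronic energy above the reactant at its lowest located minimum at ωB97M-V/def2-TZVP//B3LYP-D3(BJ)/def2-SVP in the gas phase on the shift onto the substituted carbon path, 13.8 kcal/mol, is lower than that on the shift away from the group path, 15.0 kcal/mol. The blind forecast of 2.5 kcal/mol for the gap by which the shift away from the group path would lie below the other, both barriers taken in electronic energy above the reactant at its lowest located minimum at ωB97M-V/def2-TZVP//B3LYP-D3(BJ)/def2-SVP in the gas phase, came out 3.7 kcal/mol too large.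

Next comes the shape of the two saddle points. What has to be known is how far C1 stands from C2 and from its new partner at each one. The bond orders are of Wiberg's kind, in the IAO basis, at B3LYP-D3(BJ)/def2-SVP. Is one bond in front at the saddle point of the shift away from the group? In distance, C1-C6 at the transition state of the shift away from the group path, 1.83 Å, and C1-C2, 1.84 Å, are about the same. C1-C2 and C1-C6 are about equally far along at the transition state of the shift away from the group path. And the rival saddle point? C1-C3 at the transition state of the shift onto the substituted carbon path, 1.87 Å, and C1-C2, 1.86 Å, are about the same. Where do the saddle points stand between reactant and product? The transition state is central in both paths.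

With the geometries in hand, the two paths can be weighed against each other. The shift onto the substituted carbon path is favoured over the shift away from the group path, of the paths computed. As a number, the barrier in electronic energy above the reactant at its lowest located minimum at ωB97M-V/def2-TZVP//B3LYP-D3(BJ)/def2-SVP in the gas phase of the shift away from the group path lies 1.2 kcal/mol above that of the shift onto the substituted carbon path.

Does anything in the saddle points set them apart? The two paths are about the same in the C1-C2 distance, the mean share of their change in bond order that the two forming and breaking bonds have made and the synchronicity, all at the transition state. What about the end points of the two paths? The reaction energy in electronic energy between the reactant and the product, each at its lowest located minimum at ωB97M-V/def2-TZVP//B3LYP-D3(BJ)/def2-SVP in the gas phase on the shift onto the substituted carbon path, -0.6 kcal/mol, and that on the shift away from the group path, -0.4 kcal/mol, are about the same. A final check sets the barriers from the geometry calculation side by side. The barrier in electronic energy above the reactant at its lowest located minimum at B3LYP-D3(BJ)/def2-SVP in the gas phase on the shift away from the group path, 14.3 kcal/mol, is higher than that on the shift onto the substituted carbon path, 13.1 kcal/mol.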